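`O=[C:3]=[CH:4]F.COc1ccccc1[CH:8]=[O:9]>>COc1ccccc1[C@H:8]1[C@H:4](F)[C:3](=O)[O:9]1`

`O=[C:3]=[CH:4]Cl.COc1ccccc1[CH:8]=[O:9]>>COc1ccccc1[C@@H:8]1[C@@H:4](Cl)[C:3](=O)[O:9]1`

The two reactions shown share their class: either one, taken from left to right as drawn, is a [2+2] cycloaddition of a ketene with a carbonyl compound to a beta-lactone.

The single change between the two structures is the halogen on C4: fluorine in the fluoro member, chlorine in the chloro member. On the left-hand side of each member stand two separate molecules. One is the ketene, in which C3 is doubly bonded to its own oxygen and to C4, and C4 carries a hydrogen and the halogen. The other is ortho-methoxybenzaldehyde, whose aldehyde carbon C8 is doubly bonded to O9. On the right-hand side of each member stands one molecule, the beta-lactone, with a four-membered ring that runs through C3, C4, C8 and O9. This ring holds two bonds that the left-hand side lacks: the new bond C4-C8 and the new bond C3-O9. In the drawing, C4-C3 drops to a single bond and C8-O9 drops to a single bond. The halogen stands directly on one of the atoms whose bonds change, on both sides of the arrow. On the left-hand side, that atom is the end carbon of the ketene; on the right-hand side, it is the ring carbon between C3 and C8.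

The four numbers rest on the structures optimised at B3LYP-D3(BJ)/def2-SVP, on which the harmonic frequencies are computed at the same level; right-hand side less left-hand side, taken between the separate, relaxed molecules of the two sides: that is either member's reaction energy; what is compared throughout is the reaction energy at B3LYP-D3(BJ)/def2-SVP in the gas phase; two reaction energies within 1.0 kcal/mol of each other are too close to call; otherwise the more negative one is named as the lower; free energy is meant at 298.15 K, with each molecule as an ideal gas at 1 atm; both reactions join two molecules into one; the entropy lost with the free motion of two molecules enters only the free energy, with a plus sign.

Taken in electronic energy, the reaction energy is -41.5 kcal/mol in the fluoro member's case and -35.0 kcal/mol in the chloro member's; the fluoro member's reaction energy is the lower of the two, by 6.5 kcal/mol.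

In free energy the fluoro member shows a reaction energy of -24.4 kcal/mol, the chloro member one of -17.9 kcal/mol, so that the fluoro member lies 6.5 kcal/mol lower.

Run the chloro member's reaction forwards and the fluoro member's backwards, on paper: the energy of that exchange is the chloro member's reaction energy less the fluoro member's.

The step from electronic energy to free energy changes the reaction energy of the fluoro member by +17.1 kcal/mol and that of the chloro member by +17.1 kcal/mol; the difference is +6.5 kcal/mol both times: unchanged to the tenth.

The count for this class covers 461 pairs built from 357 reactions: this change of the kind of energy shifts a reaction energy by 18.1 kcal/mol and the difference within a pair by 0.3 kcal/mol, median sizes; in eight pairs out of ten the difference changes by at most 0.7 kcal/mol; 393 pairs can be ranked in electronic energy, and in free energy the ranking is unchanged in 378, reversed in none and lost, as too close, in 15; this pair was itself counted.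

For one more pair from the class, the difference in free energy can be put equal to the one in electronic energy, a rule that is off by 0.7 kcal/mol or less eight times out of ten; in 378 of the 393 ranked pairs the lower member stays the same; the 0.3 kcal/mol of a difference compares with 18.1 kcal/mol for a reaction energy on its own: at least double; the 0.7 kcal/mol reflects how the differences scatter, not how accurate the harmonic treatment is.

In this pair the difference is the same to the tenth at both settings, within the rule's 0.7 kcal/mol; the ranking is the same both times: the fluoro member lies lower in electronic energy and in free energy.

How often such an estimate holds was counted on some computed cases of the class; for further cases it may hold less often.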